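`C[C@H]1OC2(CCN(C)CC2)C[C:6]1=[O:5].[RuH2:3]<-1<-2(<-[C-]#[O+])<-[P](CC[NH:1]1CC[P]2(C(C)C)C(C)C)(C(C)C)C(C)C`

A: Our organic partner is a ketone, with C6 bonded to O5, in a five-membered ring whose oxygen is bonded to the carbon carrying a methyl group. That ring shares its spiro carbon with a piperidine ring, and a methyl group sits on the piperidine nitrogen. Here it is beside a ruthenium pincer dihydride: `C[C@H]1OC2(CCN(C)CC2)C[C:6]1=[O:5].[RuH2:3]<-1<-2(<-[C-]#[O+])<-[P](CC[NH:1]1CC[P]2(C(C)C)C(C)C)(C(C)C)C(C)C>>C[C@H]1OC2(CCN(C)CC2)C[C@H:6]1[O-:5].[RuH+:3]<-1<-2(<-[P](C(C)C)(C(C)C)CC[NH:1]2CC[P]1(C(C)C)C(C)C)<-[C-]#[O+]`

B: The neural network potential OrbMol v2 produced energies and structures. What sits on the metal?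

A: In the starting complex Ru3 bears carbon monoxide and an amine pincer with two diisopropylphosphino arms. Ru3 also carries H3 and a second hydride, and the pincer closes two five-membered rings on the metal.

B: How do the partners lie?

A: At the start the two drawn molecules lie together as one complex. In the drawing C6-H3 forms while Ru3-H3 breaks.

B: The change drawn is a hydride transfer from ruthenium to a carbonyl carbon, which gives an ion pair.

A: The amine nitrogen N1, bonded to Ru3, carries H1.

B: The forecaster saw the drawing, the kind of step, the method and a note on the starting form, and no number. The forecaster judged H3 unusually hydridic and quick to leave, with the hydrides opposite each other on the metal each weakening the other's bond, and the phosphine arms keeping Ru3 a good donor despite the carbon monoxide. It reasoned that the ring oxygen made C6 more electrophilic by inductive pull, that the ring gained some strain relief as C6 turned tetrahedral (probably a mistake, since in a five-membered ring the added eclipsing usually outweighs the eased angle strain), and that the methyl and isopropyl groups hindered approach only slightly. It judged H1 decisive, with a hydrogen bond to O5 stabilising the developing alkoxide in an outer-sphere transfer without contact between Ru3 and O5, and it expected a low barrier from a hydrogen-bonded start. It reasoned that charge separation in the gas phase was costly, yet the ion pair stayed tightly held and the remaining hydride helped the cation tolerate its open site, and it expected a mildly uphill step. The forecaster then expected a fairly early saddle point, with Ru3-H3 stretched only a little and C6-H3 still long.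

A: What became of the moving hydrogen?

B: C6-H3 is 1.63 Å at the saddle point, while Ru3-H3 comes to 1.77 Å in the transition structure. The guess for C6-H3 at the transition state, 1.62 Å, proved 0.01 Å too short, and the guess of 1.87 Å for Ru3-H3 at the saddle lay 0.10 Å too long.

A: And the rest of the geometry?

B: O5···H1 is 1.87 Å in the transition state, and at the transition state N1-H1 is 1.03 Å. O5-C6 comes to 1.25 Å at the saddle. At the transition state Ru3-N1 measures 2.18 Å. The angle Ru3-H3-C6 is 145° in the transition state, and at the transition state the angle N1-H1-O5 comes to 153°. No bond lengths are given for the start and the end, as too few were checked.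

A: Where do the hydrogens finish?

B: The drawing leaves it out, but at the end H3 is still held by Ru3 as well. H1 stays on N1, and at the end it holds O5 in an ion pair, and its own move was not followed.

A: Then the energies.

B: OrbMol v2 approximates ωB97M-V/def2-TZVPD, and a small network taught at this level on similar steps corrected the electronic energies. Electronic energies hold no zero-point energy, and a hydrogen moves in this step. The scale is gas-phase electronic energy, from the first minimum. The step climbs a 13.5 kcal/mol barrier. The barrier counts from a single conformer and arrangement of the partners, and a lower one is not ruled out. On the barrier the forecaster gave 9.0 kcal/mol, which is 4.5 kcal/mol too low.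

A: And the far side of the saddle point?

B: The end lies 8.9 kcal/mol above the start, which leaves a barrier that comes to 4.6 kcal/mol for the way back. For the end minus the start the guess was 4.0 kcal/mol, 4.9 kcal/mol too low. This is a single step of the cycle, from a complex treated as already formed.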